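`C(N(c1ccc(c(C[C@]2([C@H]3[C@@](C(C)=CCC3)(CC[C@@H]2C)C)C)[c:1]1)O)C(CC(C)C)=O)[CH:2]=[CH2:6]`

Take C2-C1 and C6-C2, and read both off the labels in the reaction as drawn: `C(N(c1ccc(c(C[C@]2([C@H]3[C@@](C(C)=CCC3)(CC[C@@H]2C)C)C)[c:1]1)O)C(CC(C)C)=O)[CH:2]=[CH2:6]>>O=C(N1C[C@@H:2]([CH2:6])[c:1]2c(c(O)ccc12)C[C@]1(C)[C@@H](C)CC[C@@]2(C)[C@H]1CCC=C2C)CC(C)C`. What has to happen to them? C2-C1 forms, and C6-C2 becomes a single bond. Does any bond break? As drawn, none does. The reaction is a five-membered ring closure by an aryl radical onto an allyl group.

Now, what sits on the reacting atoms? You find C1 on the benzene ring, carrying the open valence. One ring neighbour of C1 bears the nitrogen, and the other bears the methylene linker to the bicyclic part. C2 is the inner alkene carbon of the allyl group, tied through a methylene to that same nitrogen, and C6 is the terminal methylene. The nitrogen also carries an acyl group. In the product, the open valence stands on C6.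

So how close do C2 and C1 come at the transition state, and what has happened to the alkene bond there? The transition state shows C2-C1 at 2.27 Å at the transition state and a C6-C2 distance of 1.35 Å at the transition state. For comparison, take a C6-C2 distance of 1.32 Å in the path's first minimum. Beside these stand a C2-C1 distance of 1.53 Å at the product end and a C6-C2 distance of 1.48 Å at the product end.

How high is the climb? For the energies, barriers start from the starting minimum, in gas-phase free energy (low modes treated after Grimme, 1 atm and 298 K). Both energies and geometries were computed with the neural network potential OrbMol v2. The computation yields a 5.4 kcal/mol barrier. And where does the step finish? The ring closure comes with a -27.7 kcal/mol reaction energy, between the path's two minima. The path began from a single starting conformer. The potential stands in for ωB97M-V/def2-TZVPD.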